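`CC(=O)c1ccc([C:1](=[O:3])[CH:2]=[C:10]=[O:9])cc1.C[C:8]#[CH:5]>>CC(=O)c1ccc(-[c:1]2[o:3][c:8](C)[cH:5][c:10](=[O:9])[cH:2]2)cc1`

`CC(=O)c1ccc([C:1](=[O:3])[CH:2]=[C:10]=[O:9])cc1.CO[C:8]#[CH:5]>>CO[c:8]1[o:3][c:1](-c2ccc(C(C)=O)cc2)[cH:2][c:10](=[O:9])[cH:5]1`

The two reactions drawn here belong to one class: read from left to right, each is a [4+2] cycloaddition of an alpha-oxoketene with an alkyne to a 4H-pyran-4-one.

The methyl member and the methoxy member start from one and the same alpha-oxoketene. In this molecule C1 is a ketone carbon: it carries O3 as its carbonyl oxygen and a benzene ring that bears an acetyl group in the para position. C1 is also bonded to C2, a carbon with one hydrogen, and C2 is double-bonded to C10, the ketene carbon, which in turn is double-bonded to O9. The partner in each member is a terminal alkyne, with a triple bond between C8 and C5 and a hydrogen on C5. Two bonds form in both reactions, O3-C8 and C10-C5, and no bond breaks outright as drawn. O3-C1 drops to a single bond, C2-C10 drops to a single bond, C1-C2 rises to a double bond, and the C8-C5 triple bond drops to a double bond.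

One group differs between the members: C8 carries a methyl group in the methyl member and a methoxy group, bonded through its oxygen, in the methoxy member. This group stands directly on an atom that gains a bond.

Each product holds a new six-membered ring. The ring runs through O3, C1, C2, C10, C5 and C8; O9 stays on C10 as a ring carbonyl oxygen, and the acetyl-bearing benzene ring stays on C1.

Both members' barriers are counted from the separated molecules; electronic energy and the gas phase apply to every barrier here; both levels use one set of geometries, optimised at B3LYP-D3(BJ)/def2-SVP; no lower barrier is named where the two lie within 1.0 kcal/mol.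

At B3LYP-D3(BJ)/def2-SVP, the methyl member has a barrier of 12.0 kcal/mol and the methoxy member one of 2.6 kcal/mol: the methoxy member has the lower barrier, by 9.4 kcal/mol.

The methyl member comes to a barrier of 15.2 kcal/mol at B3LYP-D3(BJ)/def2-TZVP, the methoxy member to one of 5.6 kcal/mol; the methoxy member's is the lower by 9.6 kcal/mol.

The barriers move by +3.2 kcal/mol for the methyl member and by +3.0 kcal/mol for the methoxy member between B3LYP-D3(BJ)/def2-SVP and B3LYP-D3(BJ)/def2-TZVP; the methoxy member's barrier less the methyl member's makes a gap of -9.4 kcal/mol before the change and of -9.6 kcal/mol after, a move of 0.2 kcal/mol.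

For the 299 pairs counted in this class, which 216 reactions make up, the sizes of the moves have these medians: 3.6 kcal/mol for a barrier, 0.3 kcal/mol for a gap; for eight of ten gaps the move is 0.6 kcal/mol or less; among the 196 pairs with a called gap at B3LYP-D3(BJ)/def2-SVP the order is the same at B3LYP-D3(BJ)/def2-TZVP for 179, the other way round for none and too close to call for 17; the count takes in this pair too.

When a further pair of the class is taken up, take the gap at B3LYP-D3(BJ)/def2-SVP as the estimate of the gap at B3LYP-D3(BJ)/def2-TZVP, usually to within 0.6 kcal/mol; a single barrier is another matter: its median move, 3.6 kcal/mol, is at least twice the gap's, 0.3 kcal/mol; how true either level is lies outside these numbers.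

The gap of this pair moves by 0.2 kcal/mol, which lies within the 0.6 kcal/mol that covers eight cases of ten; and the order stands: the lower barrier is the methoxy member's at B3LYP-D3(BJ)/def2-SVP and at B3LYP-D3(BJ)/def2-TZVP.

How often such an estimate holds was counted on some computed cases of the class; for further cases it may hold less often.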